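`[N+]([O-])(=O)c1ccc(cc1)O[C@@H]1O[C@H]([C@H](O)[C@H]1O)[CH:3]O.C([CH:4]=[CH2:5])#N`

How far apart are C3 and C5 at the transition state of this step, and how high is the barrier there?

Here is the reaction as drawn: `[N+]([O-])(=O)c1ccc(cc1)O[C@@H]1O[C@H]([C@H](O)[C@H]1O)[CH:3]O.C([CH:4]=[CH2:5])#N>>O(c1ccc(cc1)[N+]([O-])=O)[C@H]1[C@H](O)[C@H]([C@H]([C@H:3](O)[CH2:5][CH:4]C#N)O1)O`. The change drawn is an attack of a carbon radical on an alkene with an acceptor group.

Take the substrate first. Its ring has five atoms, four carbons and one oxygen. C3 stands outside that ring, bonded to one ring carbon, and it carries a hydroxyl group and one hydrogen. The nitrophenoxy group is on the other ring carbon next to the ring oxygen. Now look at the acrylonitrile: C5 is the methylene end of the alkene, and C4 bears the cyano group.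

Which bonds change? One bond forms, C3-C5, and C5-C4 turns into a single bond. Nothing breaks in the drawing. On the right, the radical carbon is C4, next to the cyano group.

So what is open? How close are C3 and C5 at the transition state, and how much has the alkene bond stretched there? Begin with the reactant, which shows C5-C4 of length 1.33 Å at the path's start. In the calculation, the transition state has a C3-C5 distance of 2.30 Å in the transition structure and a C5-C4 distance of 1.36 Å at the saddle point. What about the product? Here you have C3-C5 of length 1.55 Å at the end of the path and a C5-C4 distance of 1.49 Å at the product end of the path.

Now the energies. For these, the measure is gas-phase electronic energy, from the two partners' complex. The source of geometries and energies is the neural network potential OrbMol v2. How high is the climb to the transition state? This step has a barrier of 8.6 kcal/mol. And where does it finish? The step comes out with a reaction energy that comes to -21.3 kcal/mol between the minima at either end. The barrier is counted from a single conformer and arrangement of the partners, and a lower one may exist. The potential approximates ωB97M-V in def2-TZVPD.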